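As drawn in `COC(=O)[N-:1][N+:7](C)=[CH2:9].Cl[C:8]#[CH:4]>>COC(=O)[N:1]1[N:7](C)[CH2:9][CH:4]=[C:8]1Cl`, a methoxycarbonyl group sits on N1, which carries the formal negative charge, while the neighbouring N7 carries a methyl group and the formal positive charge. N7 is double-bonded to C9, a methylene end with two hydrogens and no other substituent. This molecule is overall neutral, a chain of three atoms, C9, N7 and N1, with its opposite formal charges on the two nitrogens. The other molecule is chloroethyne: its triple bond joins C8, which bears the chlorine, to C4, which bears a single hydrogen. Two bonds form in the reaction as drawn. C9-C4 forms between the methylene end and the carbon with the hydrogen, and N1-C8 forms between the nitrogen with the methoxycarbonyl group and the carbon with the chlorine. C9-N7 drops to a single bond, and the C4-C8 triple bond drops to a double bond. The product carries no formal charges and holds a new five-membered ring. C8 now carries N1 beside its chlorine, and C4 carries C9 beside its hydrogen. For this reaction's class there is a card (the numbers of one class's reactions, counted together), made from 42 reactions that we computed ourselves; as drawn, each is a 1,3-dipolar cycloaddition of an azomethine imine to an alkyne; they all pair an azomethine imine with a terminal alkyne; the card takes, of each reaction, the path that bonds the substituted carbon of the alkyne to the nitrogen end of the dipole. The level is ωB97M-V/def2-TZVP//B3LYP-D3(BJ)/def2-SVP in the gas phase, the energies are electronic, and a barrier counts from the separated molecules. With 9.9 kcal/mol as their median, eight of ten of the card's barriers fall between 4.4 kcal/mol and 13.3 kcal/mol. The card checks itself: one member is left out and estimated by the median of the rest, and so each in turn; the mean miss is 2.7 kcal/mol, and for 43% of the members the estimate comes within two kcal/mol. This reaction's own estimate, made without it, is 10.0 kcal/mol. This reaction's barrier from the calculation itself is 7.8 kcal/mol. Held against the range that eight in ten of the card's barriers fill, this barrier lies inside it. At 2.2 kcal/mol too high, the estimate's miss is about as large as the card's mean error of 2.7 kcal/mol. At the saddle point, C9-C4: between 2.05 Å and 2.28 Å in eight of ten of the card's reactions, 2.15 Å by the card's estimate, 2.29 Å in the calculation; N1-C8: between 2.39 Å and 2.62 Å in eight of ten of the card's reactions, 2.50 Å by the card's estimate, 2.38 Å in the calculation.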